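`CC(C)(C)[C@H:3]([CH:4]=[CH2:9])[O:1][C:7](C)=[CH2:8]`

Both reactants are built on one frame: O1 links C3 to C7, C7 carries a methyl group and the methylene end C8, and C3 carries the vinyl unit of C4 and C9. The two differ at C3 alone, which bears a tert-butyl group in `[CH2:9]=[CH:4][C@H:3]([O:1][C:7](=[CH2:8])C)C(C)(C)C` and a hydroxymethyl group in `[CH2:9]=[CH:4][C@H:3](CO)[O:1][C:7](=[CH2:8])C`. In both, C8-C9 forms and O1-C3 breaks. C7-O1 and C3-C4 each rise to a double bond, while C8-C7 and C4-C9 each drop to a single bond. The six atoms O1, C3, C4, C9, C8 and C7 make up the ring of the transition state, a boat in both members. The varied group sits directly on an atom that loses a bond.

From these structures the forecaster reasoned that C3 would take on partial positive character as O1-C3 lengthened. The tert-butyl group should stabilize that charge through its alkyl framework. The hydroxymethyl group should do the opposite through its oxygen. The forecaster also expected the hydroxyl hydrogen to reach toward O1 in the hydroxymethyl reactant, and it expected that contact to weaken at the transition state. The forecaster judged that the size of the tert-butyl group would count for little in the boat. It concluded that the tert-butyl member would have the lower barrier, and it guessed a figure for the gap.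

Unless something else is named, an energy here is an electronic energy at ωB97M-V/def2-TZVP on geometries from B3LYP-D3(BJ)/def2-SVP in the gas phase, and a barrier is counted from the reactant at its lowest located minimum. The blind forecast that the tert-butyl member would have the lower barrier does not hold: the barrier in electronic energy above the reactant at its lowest located minimum at ωB97M-V/def2-TZVP//B3LYP-D3(BJ)/def2-SVP in the gas phase for the tert-butyl member, 39.2 kcal/mol, is higher than that for the hydroxymethyl member, 34.4 kcal/mol. On the size of the difference, the blind forecast of 2.0 kcal/mol for the gap by which the tert-butyl member would lie below the other, both barriers taken in electronic energy above the reactant at its lowest located minimum at ωB97M-V/def2-TZVP//B3LYP-D3(BJ)/def2-SVP in the gas phase, came out 6.8 kcal/mol too large. In the calculation, the barrier in electronic energy above the reactant at its lowest located minimum at ωB97M-V/def2-TZVP//B3LYP-D3(BJ)/def2-SVP in the gas phase of the hydroxymethyl member lies 4.8 kcal/mol below that of the tert-butyl member. The calculation also carries a second pair of barriers, and there the barrier in electronic energy above the reactant at its lowest located minimum at B3LYP-D3(BJ)/def2-SVP in the gas phase for the tert-butyl member, 32.2 kcal/mol, is higher than that for the hydroxymethyl member, 26.9 kcal/mol.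

The varied group sits on C3, the atom that parts from O1. The inquiry at the transition state opens with O1-C3 and then turns to C8-C9. Bond orders are Wiberg bond orders in the IAO basis, at B3LYP-D3(BJ)/def2-SVP. The two members are about the same in the O1-C3 distance, the mean share of their change in bond order that the two forming and breaking bonds have made and the synchronicity, all at the transition state. The transition state is central in both members. Each member can then be read for its own pair of bonds: at the transition state of the tert-butyl member, O1-C3 is further along than C8-C9, and at the transition state of the hydroxymethyl member, C8-C9 is less advanced than O1-C3. For the forming bond, C8-C9 at the transition state of the hydroxymethyl member, 2.48 Å, is longer than that bond at the transition state of the tert-butyl member, 2.42 Å.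

Where the step ends, the reaction energy in electronic energy between the separate, relaxed molecules of the two sides at ωB97M-V/def2-TZVP//B3LYP-D3(BJ)/def2-SVP in the gas phase for the hydroxymethyl member, -19.5 kcal/mol, is lower than that for the tert-butyl member, -15.6 kcal/mol.

How does the barrier go with the C8-C9 distance at the transition state?

In this pair the lower barrier in electronic energy above the reactant at its lowest located minimum at ωB97M-V/def2-TZVP//B3LYP-D3(BJ)/def2-SVP in the gas phase goes with the longer C8-C9 distance at the transition state.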